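On seeing the two structures, the forecaster thought of a ring closure in which both new carbon-carbon bonds would be made in one go, though unevenly. The starting materials are `[CH2-:3]/[N+:6](C)=[CH:7]\C#N` and `[CH2:5]=[CH:2]N(C)C`, and the product is the five-membered ring `CN(C)[C@@H:2]1[CH2:5][CH2:3][N:6](C)[C@@H:7]1C#N`. As drawn, C7-C2 forms and C3-C5 forms.

The forecaster reasoned that the dimethylamino group would push electron density onto C5. It reasoned, probably mistakenly, that the cyano group would make C7 the electron-hungry end of the other molecule (the group stabilises negative charge on C7, so the electron-hungry end is more likely C3). To the forecaster the natural pairing would therefore be C5 with C7, and the pairing asked about would join C5 to C3. The forecaster expected this supposed mismatch to cost some energy, so that the barrier should sit toward the top of the range it thought usual for additions of this kind.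

On the two new bonds, the forecaster argued that C3-C5 would join two unsubstituted methylene carbons and should tighten first. The forecaster pictured C7-C2 as the contact between the two substituted carbons, and it reasoned that this bond would trail and should be the longer one at the saddle point. With one bond expected to be some way along and the other expected to be at its start, the forecaster judged that the transition state would be central.

Now to what the calculation has to say about the molecules themselves. To fix the names, partner A is `[CH2-:3]/[N+:6](C)=[CH:7]\C#N`, which bears C3, N6 and C7, and partner B is `[CH2:5]=[CH:2]N(C)C`, which bears C2 and C5. The saddle point located is the exo one, and the path has a single stage.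

The geometry comes before any energy. The methylene-to-methylene contact is found as C3-C5 at 2.19 Å at the transition state. The forecast of 2.15 Å for C3-C5 came out 0.04 Å too short, which counts as a hit. The contact between the substituted carbons is a different matter, with C7-C2 at 2.99 Å. For that distance, the forecast of 2.50 Å for C7-C2 came out 0.49 Å too short. At the far end of the reaction the ring shows C7-C2 at 1.58 Å at the product end of the path and C3-C5 at 1.53 Å.

A word on terms is needed here: by bond order is meant the Wiberg bond order in the IAO basis, by charge the IAO charge, at B3LYP-D3(BJ)/def2-SVP. Counted that way, the bond order of C7-C2 at the transition state, 0.12, is smaller than that of C3-C5, 0.37. The enamine double bond shows a bond order of 1.47 for C2-C5 at the transition state, and the ylide bond next to the methylene end shows a bond order of 1.35 for C3-N6. Electrons have also moved between the two molecules, since partner B has given up 0.16 e of charge at the transition state. The frontier orbitals are worth a look beside that figure: the gap from the HOMO of partner A to the LUMO of partner B at B3LYP-D3(BJ)/def2-SVP, 6.3 eV, is larger than the gap from the HOMO of partner B to the LUMO of partner A at B3LYP-D3(BJ)/def2-SVP, 3.9 eV.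

How high is the climb? As a convention for what comes next, energies are given in free energy (low modes after Grimme, 1 atm) at ωB97M-V/def2-TZVP//B3LYP-D3(BJ)/def2-SVP in the gas phase, unless something else is named, and a barrier is counted from the complex of the two partners. Taking the saddle point apart into its two bent fragments, the electronic distortion energy of partner B at B3LYP-D3(BJ)/def2-SVP in the gas phase, 4.9 kcal/mol, is smaller than that of partner A, 7.7 kcal/mol. Against that cost stands an electronic interaction energy of -16.2 kcal/mol between the two distorted partners at the transition state at B3LYP-D3(BJ)/def2-SVP in the gas phase. The ring closure itself ends with a reaction energy in free energy (low modes after Grimme, 1 atm) between the minima at the two ends of the path at ωB97M-V/def2-TZVP//B3LYP-D3(BJ)/def2-SVP in the gas phase that comes to -42.9 kcal/mol. For the climb, the optimised structures yield a barrier of 11.0 kcal/mol in free energy (low modes after Grimme, 1 atm) above the complex of the two partners at ωB97M-V/def2-TZVP//B3LYP-D3(BJ)/def2-SVP in the gas phase. On this count, the blind forecast of 22.0 kcal/mol for the barrier in free energy (low modes after Grimme, 1 atm) above the complex of the two partners at ωB97M-V/def2-TZVP//B3LYP-D3(BJ)/def2-SVP in the gas phase came out 11.0 kcal/mol too high.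

That leaves the question of where along the way the saddle point sits. Measured by how much of each bond has been made, on average the two forming bonds stand at 25% of their change in bond order at the transition state. The blind forecast that the transition state would be central does not hold: this is an early transition state.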